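What share of its bond changes has the step `COB(OC)[C@@H]1C[C@@H:5]2[C:2](=O)[O:7][C@H:8]1[CH:6]=[CH:3]2>>O=[C:2]=[O:7].COB(OC)[C@@H]1C[CH:5]=[CH:3][CH:6]=[CH:8]1` made at its saddle point, and where does that place the step among others of its class?

Read from the drawing, the reactant is a bicyclic lactone whose bridgeheads are C5 and C8, and each bridgehead carries one hydrogen. C5 bears the carbonyl carbon C2, and its other neighbours are the alkene carbon C3 and a ring methylene group. C8 bears the ring oxygen O7, and its other neighbours are the alkene carbon C6 and a ring carbon that holds a dimethoxyboryl group. The boron substituent thus stands on no labelled atom, but on the carbon next to C8. C2 carries a carbonyl oxygen beside its bonds to O7 and C5. C3 and C6 are joined by the double bond, and each carries one hydrogen and no other group.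

The step drawn here, read from left to right, is a retro-Diels-Alder loss of carbon dioxide from the bicyclic adduct of a 2-pyrone and an alkene.

Three bridges link C5 and C8: C2 with O7, C3 with C6, and the methylene carbon with the boron-bearing carbon. The step takes away the lactone bridge as a whole. C5-C2 breaks and C8-O7 breaks, and the drawing shows no new connection between atoms. C2 and O7 stay joined and leave with the carbonyl oxygen as carbon dioxide, and O7-C2 rises to a double bond. In the part that remains, C5-C3 rises to a double bond, C6-C8 rises to a double bond, and C3-C6 drops to a single bond. C5 and C8 each end as alkene carbons with one hydrogen. The product ring holds six carbon atoms and two conjugated double bonds. The methylene carbon and the boron-bearing carbon keep their single bond to each other, and the dimethoxyboryl group stays on its carbon, which remains a stereocentre of the cyclohexadiene. That carbon now stands next to C8, and the methylene carbon stands next to C5.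

How far a bond has come means the share that it has made of its change in Wiberg bond order between the path's two ends; energies are electronic, at B3LYP-D3(BJ)/def2-SVP, in the gas phase, counted from the minimum at the reactant end of the path. The barrier comes to 30.7 kcal/mol, the reaction energy to -9.4 kcal/mol. At the saddle point C5-C2 measures 1.75 Å (bond order 0.64) and C8-O7 measures 2.24 Å (bond order 0.24). 53%: so far, on the mean, the two breaking bonds have come at the saddle point; over 246 steps of the class, computed alike, the median is 54%, and the middle eight tenths run from 53% to 55%: this step lies at the lower edge of that span, within a point of its end. Cut in two at their median reaction energy, -9.5 kcal/mol, these steps stand so: the more downhill half has its saddle points at a median of 54%, the other half at 54%: within a point of each other: in this class the two halves do not part; this step is of the less downhill half. Its class beside two others computed alike, in the order of their median reaction energies; each gives that median and the median of how far the bonds have come at the saddle points: 37 steps of the kind a 1,3-dipolar cycloaddition of a nitrile ylide to a nitrile: -58.2 kcal/mol, 23%; this step's own class, 246 steps: -9.5 kcal/mol, 54%; 422 steps of the kind a Diels-Alder reaction of an azine with an alkene: -5.7 kcal/mol, 42%. Of every 100 steps of this step's class 0 have the bond in C5-C2's place further along at the saddle point, 100 the one in C8-O7's place, and in 0 the two are level or no call can be made; in this step C8-O7 is the further along. Eight of ten or more of the steps of this step's class keep within one point of its median; allow for as much on a next step of the class. With the geometries unchanged, a better level, ωB97M-V/def2-TZVP, gives this step a barrier of 38.1 kcal/mol. At ωB97M-V/def2-TZVP the median reaction energy for this step's class would be about -6 kcal/mol in place of -9.5 kcal/mol. At ωB97M-V/def2-TZVP the median reaction energy for the Diels-Alder reaction of an azine with an alkene would be about -12 kcal/mol in place of -5.7 kcal/mol.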